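The drawn structures come before anything else: `Cc1cc(-c2ccnc3[nH]ncc23)cnc1OC[C@]12CC[C@]([OH:5])(CC1)CC2.CN(C)c1cc[n+:4]([C:7](C)=O)cc1.C[C:9](=O)[O-:8]>>Cc1cc(-c2ccnc3[nH]ncc23)cnc1OC[C@]12CC[C@]([O:5][C:7](C)=O)(CC1)CC2.C[C:9](=O)[OH:8].CN(C)c1cc[n:4]cc1`. I read them one at a time. The substrate carries a tertiary alcohol on its cage, with O5 bonded to H5. The acetyl dimethylaminopyridinium has the acetyl carbon C7 on the ring nitrogen N4, and N4 bears the formal positive charge. The acetate bears its negative charge on O8, and O8 is bonded to C9. In the products O5 is bonded to C7, the former H5 sits on O8, and N4 carries no acetyl group. So O5-C7 forms and H5-O8 forms. C7-N4 breaks and O5-H5 breaks. As drawn, the step is an acyl transfer from an acyl pyridinium ion to an alcohol, with a carboxylate taking the proton.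

I take the forecast next. The forecaster saw the drawings, the changing bonds, the method and what was asked, but no number. The forecaster pictured a tight ion pair at the reactants. It reasoned that this contact would stabilise them considerably. In the gas phase the acetate should be a very strong base. The forecaster expected proton transfer from O5 to O8 to be well advanced at the transition state. O5 should then be alkoxide-like and strongly nucleophilic. The forecaster thought C7 would be highly electrophilic. The forecaster reasoned that the neutral pyridine should be a good leaving group. It counted the partial loss of ion-pair attraction as a cost. The forecaster reasoned that neutralising charge should make the step exothermic, and that this should keep the barrier down. The forecaster reasoned that O5 would have to come close to C7 before the pyridine could leave. It thought the acyl-nitrogen bond in the cation would be weak, so C7-N4 should be clearly stretched at the transition state.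

Now I turn to the calculation. The origin of both geometries and energies is OrbMol v2 (a neural network potential). The potential imitates ωB97M-V/def2-TZVPD. Each electronic energy holds a correction from a small network trained on related steps at the potential's target DFT level. The zero is the minimum on the reactant side, in gas-phase electronic energy; at the reactant end the molecules lie together as a single complex.

How high is the step? The computation gives a barrier that comes to 9.5 kcal/mol. The blind guess of 13.0 kcal/mol for the barrier came out 3.5 kcal/mol too high. For the whole step I note a reaction energy that comes to -21.6 kcal/mol between the path's two minima, where the products stay together as one complex. The start is one located arrangement of the partners, in one conformer, which need not be the lowest.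

I commit to the geometry now, with the new bond at the acetyl carbon. This bond shows an O5-C7 length of 1.36 Å at the product end of the path and O5-C7 measuring 1.90 Å in the transition structure. The guess of 1.75 Å for O5-C7 proved 0.15 Å too short.

Then H5. The bond it leaves shows O5-H5 at 1.00 Å at the reactant end and O5-H5 measuring 1.22 Å at the saddle. The bond it makes shows H5-O8 measuring 1.19 Å at the transition state and H5-O8 measuring 0.98 Å at the path's product end.

I want bond orders as well. GFN2-xTB yielded the Wiberg bond orders. Around H5 the saddle point has O5-H5 with a bond order of 0.39 in the transition state and H5-O8 with a bond order of 0.44. The acetate contributes C9-O8 with a bond order of 1.31. At the acetyl carbon I find O5-C7 with a bond order of 0.38 and C7-N4 with a bond order of 0.81.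

One bond remains, the one to the pyridine nitrogen. Its lengths are C7-N4 measuring 1.46 Å in the path's first minimum and C7-N4 measuring 1.54 Å at the saddle. The forecast of 1.80 Å for C7-N4 came out 0.26 Å too long. Electronic energies include no zero-point energy, while a hydrogen moves in this step. The path ends with the pyridine off the carbon, and a shallow adduct in between cannot be ruled out at the reference level.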